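The step as drawn is `[CoH:1]<-1(<-[C-:5]#[O+])(<-[P:4](c2ccccc2)(C)C)(<-[CH:6]([C@@H](C2C(=O)C=C(OC)C(C=2)=O)c2ccccc2)=[CH2:3]1)<-[C-]#[O+]>>[Co:1]([CH2:3][CH2:6][C@@H](C1=CC(=O)C(OC)=CC1=O)c1ccccc1)(<-[P:4](C)(C)c1ccccc1)(<-[C-:5]#[O+])<-[C-]#[O+]`. Begin at the methoxy group on the quinone ring, a ring that also carries two ketone groups. Pass along that ring to the carbon bearing a phenyl group and a hydrogen, and go from there to C6, which joins C3 in an alkene held on Co1. That brings the walk to the metal, where H1 is bonded to Co1. In the starting complex Co1 holds dimethylphenylphosphine and two carbon monoxide ligands. At the start P4 stands beside H1 on Co1. In the end structure Co1 is bonded to C3, C6 bears the former H1, and the phosphine and both carbonyl ligands remain attached to Co1. What happens here is a hydride shift from cobalt to the inner carbon of a bound alkene. C6-H1 forms, and Co1-H1 and Co1-C6 pass into an agostic contact. This is one step of the cycle, from a complex treated as already formed. How does the alkene lie on the metal? At the start the alkene lies across the line from Co1 to H1, so its turn is part of the climb. Behind energies and geometries stands the neural network potential OrbMol v2; OrbMol v2 approximates ωB97M-V/def2-TZVPD, and a small network trained at that level on like steps corrected geometries and energies alike. Does H1 part from Co1 at the end? At the end H1 and C6 are held by Co1 in an agostic contact, which the drawing leaves out. Which spin state do the points carry? All three points were computed with paired spins, as a singlet. Were other ligand arrangements examined? Forms with the ligands rearranged were not computed. How does H1 travel from Co1 to C6? At the outset Co1-H1 is 1.47 Å, at the top 1.49 Å, at the finish 1.66 Å. C6-H1 is 1.73 Å at the top and 1.19 Å at the finish. The angle Co1-H1-C6 is 83° at the top. What happens to the alkene and its hold on the metal? At the outset Co1-C6 is 2.05 Å, at the top 2.14 Å, at the finish 2.17 Å. Co1-C3 is 2.08 Å at the top and 1.96 Å at the finish. At the outset C6-C3 is 1.40 Å, at the top 1.40 Å, at the finish 1.48 Å. What does the carbonyl ligand at C5 do? At the top Co1-C5 measures 1.76 Å; it is 1.81 Å at the outset and 1.73 Å at the finish. What does the climb cost, and where does the step finish? Barriers are counted from the starting minimum, in gas-phase electronic energy. The step passes over a 9.9 kcal/mol barrier. The barrier is that of a single starting conformer. The end lies 3.4 kcal/mol above the start. Zero-point energy is missing from the electronic energies, and a hydrogen moves in this step. The drawing fixed which carbon ends on cobalt, and the calculation did not choose it.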